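Start with what the drawing gives. In `C[N+:5](=[CH2:6])[N-:9]C(=O)C(F)(F)F`, N5 carries a methyl group, the formal plus charge and a double bond to the methylene end, C6. Its neighbour N9 carries the formal minus charge and the trifluoroacetyl group. That leaves a three-atom unit with a carbon at one end and a nitrogen at the other. The partner, `c1cc([C:3]#[CH:2])ccn1`, is a terminal alkyne: C3 bears the pyridine ring and C2 bears a lone hydrogen. As a synthetic chemist I see two ways to join these ends, and either way the product is a five-membered ring.

The substituted carbon at nitrogen path is drawn as `C[N+:5](=[CH2:6])[N-:9]C(=O)C(F)(F)F.c1cc([C:3]#[CH:2])ccn1>>C[N:5]1[CH2:6][CH:2]=[C:3](c2ccncc2)[N:9]1C(=O)C(F)(F)F`. Here C6-C2 forms and N9-C3 forms, and the ring carbon carrying the pyridine ends up bonded to N9. The substituted carbon at carbon path is drawn as `C[N+:5](=[CH2:6])[N-:9]C(=O)C(F)(F)F.c1cc([C:3]#[CH:2])ccn1>>C[N:5]1[CH2:6][C:3](c2ccncc2)=[CH:2][N:9]1C(=O)C(F)(F)F`. Here C6-C3 forms and N9-C2 forms, and the ring carbon carrying the pyridine ends up bonded to C6. The two products are isomers, and on each path C6-N5 drops to a single bond and C2-C3 drops from a triple to a double bond.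

To follow the bonds along each path, the bond orders are of Wiberg's kind, in the IAO basis and the charges are IAO charges, at B3LYP-D3(BJ)/def2-SVP. Three questions matter to me. How far have the new bonds come at each transition state, and do they keep pace with one another? What barrier does each path have? And how do the charges on the reacting ends compare?

Take the substituted carbon at nitrogen path. On average the two forming bonds stand at 26% of their change in bond order at the transition state of the substituted carbon at nitrogen path. Between the two new bonds, C6-C2 is further along than N9-C3 at the transition state of the substituted carbon at nitrogen path, and the calculation gives a synchronicity of 0.40 at the transition state of the substituted carbon at nitrogen path.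

Now the other orientation. On average the two forming bonds stand at 27% of their change in bond order at the transition state of the substituted carbon at carbon path. Here at the transition state of the substituted carbon at carbon path, N9-C2 and C6-C3 are about equally far along, and the optimised structure has a synchronicity of 1.00 at the transition state of the substituted carbon at carbon path.

Setting the two side by side, the mean share of their change in bond order that the two forming bonds have made at the transition state of the substituted carbon at carbon path, 27%, and that at the transition state of the substituted carbon at nitrogen path, 26%, are about the same, and the transition state is early in both paths. For the balance between the new bonds, the synchronicity at the transition state of the substituted carbon at carbon path, 1.00, is larger than that at the transition state of the substituted carbon at nitrogen path, 0.40.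

Next come the energies, the numbers a chemist looks for. Barriers are counted from the separated molecules; unless something else is named they are given in electronic energy, in the gas phase, at ωB97M-V/def2-TZVP//B3LYP-D3(BJ)/def2-SVP. In the calculation, going from the substituted carbon at carbon path to the substituted carbon at nitrogen path lowers the barrier in electronic energy above the separated molecules at ωB97M-V/def2-TZVP//B3LYP-D3(BJ)/def2-SVP in the gas phase by 1.4 kcal/mol, from 12.1 kcal/mol to 10.7 kcal/mol. With both barriers on the page, the substituted carbon at nitrogen path is favoured over the substituted carbon at carbon path, of the paths computed.

For the two products, the reaction energy in electronic energy between the separate, relaxed molecules of the two sides at ωB97M-V/def2-TZVP//B3LYP-D3(BJ)/def2-SVP in the gas phase on the substituted carbon at carbon path, -59.1 kcal/mol, and that on the substituted carbon at nitrogen path, -58.5 kcal/mol, are about the same. The geometries have their own energies as well, and from them the barrier in electronic energy above the separated molecules at B3LYP-D3(BJ)/def2-SVP in the gas phase on the substituted carbon at carbon path, 6.6 kcal/mol, is higher than that on the substituted carbon at nitrogen path, 2.8 kcal/mol.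

That leaves the charges at the two transition states. At the methylene end of the three-atom unit, the charge on C6 at the transition state of the substituted carbon at carbon path, -0.13 e, is more positive than that at the transition state of the substituted carbon at nitrogen path, -0.16 e. At the nitrogen end, the charge on N9 at the transition state of the substituted carbon at nitrogen path, -0.34 e, is more negative than that at the transition state of the substituted carbon at carbon path, -0.28 e.

Does the charge on N9 go along with the barrier in this pair?

In this pair the lower barrier in electronic energy above the separated molecules at ωB97M-V/def2-TZVP//B3LYP-D3(BJ)/def2-SVP in the gas phase goes with the more negative charge on N9 at the transition state.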